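`C/[CH:1]=[C:8](/C)[CH:6]=[O:4]`

Four atoms, C1, C8, C6 and O4, make up the ring of reacting atoms at the saddle point of this step, `C/[CH:1]=[C:8](/C)[CH:6]=[O:4]>>C[CH:1]1[O:4][CH:6]=[C:8]1C`. Sorted by what happens to the bonds, this step stands with steps that start from one molecule, from a public data set, recomputed at one level, in which likewise a carbon-oxygen bond forms, a carbon-carbon single bond becomes a double bond, a carbon-carbon double bond becomes a single bond and a carbon-oxygen double bond becomes a single bond. Of a structure only the changing bonds, and which of them have an atom in common, decide on membership; 8 non-hydrogen atoms is the largest member's size. The reactant is an open-chain unsaturated aldehyde with five carbon atoms. Its carbon-carbon double bond joins C1 to C8, and its aldehyde group, made up of C6 and O4, hangs on C8 through a single bond. C1 bears one hydrogen and one methyl group. C8 bears a methyl group and no hydrogen. C6 bears the aldehyde hydrogen, and O4 is a terminal oxygen with C6 as its only partner. The two methyl groups are drawn trans across the double bond. In this step the new bond C1-O4 forms between the carbonyl oxygen and the methyl-bearing end of the double bond. C1-C8 drops to a single bond, C8-C6 rises to a double bond, and C6-O4 drops to a single bond. The product is a ring of four atoms with one oxygen in it: O4 is now an ether oxygen between C1 and C6, C1 is a saturated carbon carrying hydrogen, methyl and O4, and the new double bond of the ring has a methyl group on C8 and a hydrogen on C6. The two barriers told here count from the minimum at the reactant end of the path; in this class one molecule passes through the saddle point; all at B3LYP-D3(BJ)/def2-SVP in the gas phase, the geometries and harmonic frequencies too. Zero-point energy is what a molecule's vibrations keep at absolute zero; a barrier takes in its change from starting point to saddle point. The electronic barrier of this step, 54.8 kcal/mol, becomes 53.9 kcal/mol with zero-point energy: the correction amounts to -0.9 kcal/mol. -0.9 kcal/mol is the median correction over 108 of the class's steps, and -1.6 kcal/mol to -0.3 kcal/mol holds four in five of them; the step told here lies inside that range. With 0.9 kcal/mol taken off, the electronic barrier met the barrier with zero-point energy within 0.7 kcal/mol in at least four of five counted steps; the same serves for a further step of the class. Here: 53.9 kcal/mol with the median correction, 53.9 kcal/mol by the calculation: 0.0 kcal/mol apart, inside the margin.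

How often such an estimate holds was counted on some computed cases of the class; for further cases it may hold less often.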